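Bonds change at one rhodium centre in the step drawn here: `[RhH:1]<-1(<-[P](C)(C)C)(<-[C-]#[O+])(<-[CH:2](=[CH2:4]1)CN(C)C([C@]1(c2cscc2)[C@H](CN)C1)=O)<-[C-]#[O+]>>[Rh:1]([C@H:2]([CH3:4])CN(C(=O)[C@]1(C[C@H]1CN)c1ccsc1)C)(<-[C-]#[O+])(<-[P](C)(C)C)<-[C-]#[O+]`. In the drawing C4-H1 forms while Rh1-H1 and Rh1-C4 break. As drawn, the step is an insertion of an alkene into a rhodium-hydrogen bond that gives the branched alkyl. An arrow in the drawing shows a ligand atom that lends electrons to the metal, and neighbouring carbons with arrows are held side-on as one unit. Both energies and geometries were taken from the neural network potential OrbMol v2. At the start Rh1 carries trimethylphosphine and two carbon monoxide ligands. H1 sits on Rh1 as a hydride, and C2 and C4 form the alkene that holds the metal side-on. C2 carries a methylene arm to an amide nitrogen with a methyl group, and the amide carbonyl joins a cyclopropane ring that bears a thiophene ring on the same carbon and an aminomethyl group on the neighbouring carbon. In the product C4 is a methyl group and C2 is bonded to Rh1. The alkene starts turned across the bond from Rh1 to H1 and must line up on the way. One arrangement of the ligands was computed. The other steps of the cycle were left out.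

The forecaster, which had the kind of step, the drawing and a short note on the start and no number, took the start for a saturated hydride and the product for an electron-short alkyl, with a metal-alkene bond and a metal-hydrogen bond traded for a carbon-hydrogen bond and a metal-carbon bond. It reasoned that the carbon monoxide ligands drew electron density off the metal and, mistakenly, that they back-bonded strongly to the alkene (only the metal back-bonds to it, and carbon monoxide weakens that back-bonding), which in the forecaster's view held the alkene firmly and left the hydride in no hurry to migrate, while the compact trimethylphosphine added little crowding and made the hydride somewhat more hydridic. It judged that turning the alkene into the plane of Rh1-H1, with C4 swinging toward H1, gave up some back-bonding and added to the intrinsic cost of migration. Delivery of H1 to the unsubstituted end left the metal on the more hindered C2, it noted, and the substituent weakened the hold on the alkene a little and strained the branched alkyl, while the flexible amide pointed away. It counted on a contact from a carbon-hydrogen bond of the new methyl, or a weak approach of the amide oxygen to the open site, to stabilise the product, and on that ground took the step to be mildly uphill. For the saddle point it pictured a tight hydride transfer, with the metal-hydrogen bond only a little stretched and the forming C4-H1 distance still long.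

OrbMol v2 aims to copy ωB97M-V/def2-TZVPD, and a small network trained at that level on similar steps corrected the electronic energies. Zero-point energy is not part of the electronic energies, and a hydrogen moves in this step. Numbers mean gas-phase electronic energy, counted from the starting form. The calculation places a saddle point 15.6 kcal/mol above the start. The barrier is that of one starting conformer. On the barrier the forecaster gave 13.0 kcal/mol, which is 2.6 kcal/mol too low. The step ends 5.6 kcal/mol below its start. On end minus start the forecaster offered 3.0 kcal/mol, which is 8.6 kcal/mol too high.

The atoms Rh1, C2, C4 and H1 make up the core of the saddle point, and its distances test the remaining forecasts. Rh1-H1 goes from 1.56 Å at the outset to 1.62 Å at the top. The guess of 1.63 Å for Rh1-H1 in the transition state turned out 0.01 Å too long. At the top C4-H1 is 1.62 Å, at the finish 1.09 Å. The guess for C4-H1 in the transition structure, 1.72 Å, lay 0.10 Å too long. Rh1-C4 is 2.24 Å at the top, and Rh1-C2 comes to 2.13 Å at the top. At the outset C2-C4 is 1.39 Å, at the top 1.43 Å, at the finish 1.53 Å. The angle C2-Rh1-H1 is 77° at the top, and at the top the angle Rh1-H1-C4 comes to 87°.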